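`C=[C:9](N[CH:6]=[O:5])[C:4](C)=O`

Four atoms make up the ring in which everything happens at the saddle point: C9, C6, O5 and C4. Before any number is trusted, it is worth asking what these atoms do.

The reactant is `C=[C:9](N[CH:6]=[O:5])[C:4](C)=O`. Here C9 bears a methylene group, the nitrogen of a formamide group and the acetyl carbon C4. The formyl carbon C6 is joined to that nitrogen and carries a double bond to O5. The product is `C=[C:9]1N[CH:6]1[O:5][C:4](C)=O`. In it C9, the nitrogen and C6 make a three-membered ring, and the acetyl group hangs on O5 as an ester. Reading one structure against the other gives the list of changes. C9-C6 forms. C4-O5 forms. C4-C9 breaks. C6-O5 drops to a single bond. The acetyl group thus leaves carbon for oxygen while the small ring closes.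

What has to be known next? How high is the saddle point of such a step, and how much does the answer depend on the level that is asked? The geometries come from B3LYP-D3(BJ)/def2-SVP; the other levels are single points on those structures. A convention is needed before any energy is quoted: unless something else is named, an energy here is an electronic energy at B3LYP-D3(BJ)/def2-SVP in the gas phase, and a barrier is counted from the minimum at the reactant end of the path.

The first thing a sceptic asks concerns the dispersion term, which is the sole difference between two of the levels. What does it do to the barrier? The computed answer is that at B3LYP-D3(BJ)/def2-SVP, in electronic energy, the D3(BJ) dispersion term moves the barrier, counted from the minimum at the reactant end of the path, by 0.2 kcal/mol, which counts as about the same.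

Next comes the level that differs in both respects. What does that change do? In the calculation, going from B3LYP-D3(BJ)/def2-SVP to M06-2X/def2-TZVP//B3LYP-D3(BJ)/def2-SVP, in electronic energy in the gas phase, lowers the barrier, counted from the minimum at the reactant end of the path, by 2.0 kcal/mol.

With the shifts known, what are the barriers themselves? For the acetyl shift and ring closure, with the saddle point and the minima on both sides kept as optimised at B3LYP-D3(BJ)/def2-SVP, the barrier in electronic energy above the minimum at the reactant end of the path in the gas phase comes to 92.2 kcal/mol at B3LYP-D3(BJ)/def2-SVP, 92.0 kcal/mol at B3LYP/def2-SVP and 90.3 kcal/mol at M06-2X/def2-TZVP.

And where does the product end lie? The geometry's own level yields a reaction energy of 35.3 kcal/mol in electronic energy between the minima at the two ends of the path at B3LYP-D3(BJ)/def2-SVP in the gas phase. The single points that come next return a reaction energy of 33.1 kcal/mol in electronic energy between the minima at the two ends of the path at B3LYP/def2-SVP//B3LYP-D3(BJ)/def2-SVP in the gas phase. The remaining level has a reaction energy of 28.4 kcal/mol in electronic energy between the minima at the two ends of the path at M06-2X/def2-TZVP//B3LYP-D3(BJ)/def2-SVP in the gas phase.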